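The forecaster thought at once of a dipole adding across a triple bond in a single pass over one saddle point. The structures allow that reading: `C[Si](C)(C)CN=[N+]=[N-]` carries three nitrogens in a row, `CC#CBr` carries a triple bond with a bromine at one end and a methyl group at the other, and the product `Cc1nnn(C[Si](C)(C)C)c1Br` is a five-membered ring. The labelled reaction is `C[Si](C)(C)C[N:7]=[N+:2]=[N-:8].C[C:9]#[C:1]Br>>C[Si](C)(C)C[n:7]1[n:2][n:8][c:9](C)[c:1]1Br`. N7-C1 forms and N8-C9 forms. N7 is the nitrogen that bears the silylmethyl group, and C1 is the carbon that bears the bromine.

The forecaster reasoned that the silylmethyl group and the bromine would end up as neighbours at the saddle point. It expected this to cost something and to keep the contact at that end the longer of the two. The forecaster mistook the free end of the dipole for the more nucleophilic one, which in an azide is the substituted nitrogen, so it expected the nitrogen at the free end to reach its carbon somewhat sooner. The forecaster pictured both contacts as still well stretched. For the barrier, the forecaster argued that the pairing of filled and empty orbitals would be reasonably matched but not strongly activated. It expected a further cost in free energy from bringing two molecules together. On the look of the saddle point, the forecaster reasoned that the ring would be unfinished while the triple bond and the dipole would already be bending, and it concluded that the transition state should lie midway along the path.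

Now the calculation, and the names come before anything else: partner A is `C[Si](C)(C)C[N:7]=[N+:2]=[N-:8]`, which bears N2, N7 and N8, and partner B is `C[C:9]#[C:1]Br`, which bears C1 and C9. The reacting atoms form a ring of five atoms at the saddle point. The optimised saddle point has N7-C1 at 2.19 Å at the transition state. The forecast of 2.28 Å for N7-C1 was 0.09 Å too long, which counts as a hit. At the other end of the ring it has N8-C9 at 2.25 Å. For this contact, the forecast of 2.16 Å for N8-C9 was 0.09 Å too short, which counts as a hit. But the guess that N7-C1 would be the longer contact does not hold: it is the shorter.

The height of the climb needs a convention: barriers are counted from the separated molecules; unless something else is named they are given in free energy (harmonic, 1 atm), in the gas phase, at ωB97X-D/def2-TZVP//B3LYP-D3(BJ)/def2-SVP. What it takes to bend the two molecules is split as follows: the 17.3 kcal/mol of electronic energy to distort partner A, the 10.8 kcal/mol of electronic energy to distort partner B and the electronic interaction energy of -14.6 kcal/mol between them add up to the barrier of 13.5 kcal/mol in electronic energy above the separated molecules at B3LYP-D3(BJ)/def2-SVP in the gas phase. Across the methods tried on the same geometries, with the saddle point and the minima on both sides kept as optimised at B3LYP-D3(BJ)/def2-SVP, the barrier in free energy (harmonic, 1 atm) above the separated molecules in the gas phase comes to 25.8 kcal/mol at B3LYP-D3(BJ)/def2-SVP, 30.4 kcal/mol at M06-2X/6-31G(d), 31.9 kcal/mol at ωB97M-V/def2-TZVP, 30.6 kcal/mol at ωB97X-D/def2-SVP and 34.5 kcal/mol at ωB97X-D/def2-TZVP. On the climb itself, the blind forecast of 31.0 kcal/mol for the barrier in free energy (harmonic, 1 atm) above the separated molecules at ωB97X-D/def2-TZVP//B3LYP-D3(BJ)/def2-SVP in the gas phase was 3.5 kcal/mol too low.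

That leaves the question of how far the new bonds have come at the top. As to what the words mean, the charges are IAO charges and the bond orders are of Wiberg's kind, in the IAO basis, at B3LYP-D3(BJ)/def2-SVP. By that count, N7-C1 has made 21% of its change in bond order at the transition state, and N8-C9 has made 19% of its change in bond order. As for where the saddle point lies along the path, the blind forecast that the transition state would be central does not hold: the transition state is early.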